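Let us put the step on the board: `CC(=O)[N-:7]/[N+:4](C)=[N:5]/C.FC(F)[C:8]#[CH:1]>>CC(=O)[N:7]1[N:4](C)[N:5](C)[CH:1]=[C:8]1C(F)F`. Two new bonds have to be made, N5-C1 and N7-C8, and no bond breaks outright. N5-N4 drops to a single bond. C1-C8 is drawn as a triple bond on the left and as a double bond on the right. As drawn, from left to right, this step is a 1,3-dipolar cycloaddition of an azimine to an alkyne.

We read the atoms off the drawing. N7 carries the formal negative charge and the acetyl group, N4 carries the formal positive charge and a methyl group, and N5 carries the other methyl group. In the alkyne, C8 bears the difluoromethyl group and C1 bears the hydrogen. The product has a five-membered ring of N7, N4, N5, C1 and C8, and we draw it with no formal charges.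

How high is the saddle point between these two sides? What is the reaction energy? And how far do those numbers differ from level to level?

We locate the saddle point and the minima on both sides at B3LYP-D3(BJ)/def2-SVP, and every other level here is a single point on those geometries. For what we write next, the level is B3LYP-D3(BJ)/def2-SVP in the gas phase and the energies are given in electronic energy, unless something else is named; a barrier is counted from the separated molecules. The calculation on the optimised structures finds a barrier of 4.6 kcal/mol in electronic energy above the separated molecules at B3LYP-D3(BJ)/def2-SVP in the gas phase. For the whole step we note a reaction energy of -72.2 kcal/mol in electronic energy between the separate, relaxed molecules of the two sides at B3LYP-D3(BJ)/def2-SVP in the gas phase.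

Now we turn to the single points, taking the 6-31G(d) basis set to begin with. Here the board carries a barrier of 7.8 kcal/mol in electronic energy above the separated molecules at M06-2X/6-31G(d)//B3LYP-D3(BJ)/def2-SVP in the gas phase. Beside it we write a reaction energy of -75.1 kcal/mol in electronic energy between the separate, relaxed molecules of the two sides at M06-2X/6-31G(d)//B3LYP-D3(BJ)/def2-SVP in the gas phase. Set against B3LYP-D3(BJ)/def2-SVP, M06-2X/6-31G(d)//B3LYP-D3(BJ)/def2-SVP raises the barrier, counted from the separated molecules, by 3.2 kcal/mol, both in electronic energy in the gas phase.

One basis set on, we stay with the same structures. The single point there yields a barrier of 12.7 kcal/mol in electronic energy above the separated molecules at M06-2X/def2-TZVP//B3LYP-D3(BJ)/def2-SVP in the gas phase. The two sides of the step are separated by a reaction energy of -67.3 kcal/mol in electronic energy between the separate, relaxed molecules of the two sides at M06-2X/def2-TZVP//B3LYP-D3(BJ)/def2-SVP in the gas phase. Set against B3LYP-D3(BJ)/def2-SVP, M06-2X/def2-TZVP//B3LYP-D3(BJ)/def2-SVP raises the barrier, counted from the separated molecules, by 8.1 kcal/mol, both in electronic energy in the gas phase.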